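`C/[CH:4]=[CH:6]/[CH:7]=[CH2:3].O=C/[CH:9]=[CH:1]/C(F)(F)F`

Look at the bonds with me before any energy comes in. C3-C1 forms and C4-C9 forms; these two new bonds join the diene `[CH2:3]=[CH:7]/[CH:6]=[CH:4]/C` to its partner `O=C/[CH:9]=[CH:1]/C(F)(F)F`. In the diene, C3-C7 drops to a single bond, C6-C4 drops to a single bond, and C7-C6 rises to a double bond. In the aldehyde, C1-C9 drops to a single bond. What comes out? A six-membered carbocycle, `C[C@H:4]1[CH:6]=[CH:7][CH2:3][C@@H:1](C(F)(F)F)[C@@H:9]1C=O`, with the methyl group on C4, the aldehyde group on C9 and the trifluoromethyl group on C1. At the saddle point the reacting atoms form a ring of six atoms, the diene is s-cis, and the approach is exo.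

Now you want the barrier. How high is it, and counted from where? A convention has to be fixed at this point: energies are given in electronic energy at ωB97M-V/def2-TZVP//B3LYP-D3(BJ)/def2-SVP in the gas phase, unless something else is named, and a barrier is counted from the separated molecules. With that said, the calculation finds a barrier in electronic energy above the separated molecules at ωB97M-V/def2-TZVP//B3LYP-D3(BJ)/def2-SVP in the gas phase that comes to 13.5 kcal/mol.

Is that the one number you can quote for this saddle point? You have two molecules here, and that opens a second place to start counting. For the same saddle point you then have a barrier in electronic energy above the complex of the two partners at ωB97M-V/def2-TZVP//B3LYP-D3(BJ)/def2-SVP in the gas phase that comes to 14.2 kcal/mol.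

How far apart do the two zeros lie at the level of the geometry itself? There, counted from the complex of the two partners the barrier in electronic energy at B3LYP-D3(BJ)/def2-SVP in the gas phase is 3.4 kcal/mol higher than counted from the separated molecules. The depth of the complex is no sharp number here: in a double-zeta basis close partners borrow each other's basis functions, and that lowers both the complex and the transition state by a few kcal/mol against the separated molecules.

Next question: what do you get when the geometries stay as they are and the energy is taken at another level? Set side by side, on the geometries optimised at B3LYP-D3(BJ)/def2-SVP, the saddle point's and those of the minima on both sides, the barrier in electronic energy above the separated molecules in the gas phase comes to 5.6 kcal/mol at B3LYP-D3(BJ)/def2-SVP, 10.9 kcal/mol at B3LYP-D3(BJ)/def2-TZVP, 8.1 kcal/mol at M06-2X/6-31G(d) and 13.5 kcal/mol at ωB97M-V/def2-TZVP. You can also read each one against the geometry's own level. For the triple-zeta basis, in electronic energy in the gas phase, the change from B3LYP-D3(BJ)/def2-SVP to B3LYP-D3(BJ)/def2-TZVP//B3LYP-D3(BJ)/def2-SVP raises the barrier, counted from the separated molecules, by 5.3 kcal/mol. And for the other functional, in electronic energy in the gas phase, the change from B3LYP-D3(BJ)/def2-SVP to M06-2X/6-31G(d)//B3LYP-D3(BJ)/def2-SVP raises the barrier, counted from the separated molecules, by 2.5 kcal/mol.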